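`O=[C:3]=[C:4](F)F.CC(C)(F)[C:7]#[CH:6]`

The bonds to make are C4-C7 and C3-C6, in `O=[C:3]=[C:4](F)F.CC(C)(F)[C:7]#[CH:6]>>CC(C)(F)[C:7]1=[CH:6][C:3](=O)[C:4]1(F)F`. As drawn, from left to right, this step is a [2+2] cycloaddition of a ketene with an alkyne to a cyclobutenone. Partner A is `O=[C:3]=[C:4](F)F`, which bears C3 and C4, and partner B is `[CH:6]#[C:7]C(C)(C)F`, which bears C6 and C7. C3 carries the oxygen and C4 the two fluorines; C6 carries the hydrogen, and C7 the carbon with two methyl groups and a fluorine. C3 bonds to C6, so the hydrogen-bearing end of the alkyne ends up next to the carbonyl carbon. C4, with its two fluorines, ends up bonded to C7. Besides the two new bonds, C4-C3 drops to a single bond, and the triple bond C6-C7 ends up double. The product is a four-membered ring.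

Three things are open. Do C4-C7 and C3-C6 close at the same pace, or does one run ahead? Which pair of frontier orbitals lies closer? And what does it cost to bend each molecule into shape?

Start with the gaps between the reacting carbons. The optimised saddle point has C4-C7 at 2.77 Å and C3-C6 at 1.95 Å at the transition state. The finished ring has C4-C7 at 1.52 Å at the product end of the path and C3-C6 at 1.50 Å. How far has each bond come? By bond order is meant the Wiberg bond order in the IAO basis, at B3LYP-D3(BJ)/def2-SVP. The bond order of C4-C7 at the transition state, 0.09, is smaller than that of C3-C6, 0.35. C4-C7 has made 9% of its change in bond order at the transition state, and C3-C6 has made 34% of its change in bond order. Along the path C4-C7 lags behind C3-C6. Does the path pause anywhere between the two closures? Along the path the bonds change in one stage. And where on the path does the top lie? On average the two forming bonds stand at 21% of their change in bond order at the transition state, and the saddle point is early. The saddle point has a single imaginary frequency of 342i cm-1. C3-C6 makes up 96% of the stretching of the two forming bonds in the imaginary mode.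

Now the orbitals. The gap from the HOMO of partner B to the LUMO of partner A at B3LYP-D3(BJ)/def2-SVP, 4.9 eV, is smaller than the gap from the HOMO of partner A to the LUMO of partner B at B3LYP-D3(BJ)/def2-SVP, 7.1 eV.

For the energies, unless something else is named, barriers are counted from the complex of the two partners and given in free energy (low modes after Grimme, 1 M), in the gas phase, at ωB97M-V/def2-TZVP//B3LYP-D3(BJ)/def2-SVP. What does the bending cost each molecule? The electronic distortion energy of partner B at B3LYP-D3(BJ)/def2-SVP in the gas phase, 2.8 kcal/mol, is smaller than that of partner A, 14.7 kcal/mol. How does that cost balance against the attraction between the two? The 14.7 kcal/mol of electronic energy to distort partner A, the 2.8 kcal/mol of electronic energy to distort partner B and the electronic interaction energy of -15.0 kcal/mol between them add up to the barrier of 2.5 kcal/mol in electronic energy above the separated molecules at B3LYP-D3(BJ)/def2-SVP in the gas phase.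

How high is the climb from the complex of the two partners? The calculation gives a barrier of 11.7 kcal/mol at ωB97M-V/def2-TZVP//B3LYP-D3(BJ)/def2-SVP in the gas phase, in free energy (low modes after Grimme, 1 M), above the complex of the two partners. The step ends with a reaction energy of -67.1 kcal/mol at ωB97M-V/def2-TZVP//B3LYP-D3(BJ)/def2-SVP in the gas phase, in free energy (low modes after Grimme, 1 M), between the minima at the two ends of the path.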